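In `CC(C)/[N:5]=[CH:4]/[O:7][c:9]1ccccc1>>CC(C)[N:5]([CH:4]=[O:7])[c:9]1ccccc1`, the bond C9-N5 has to be made and the bond C9-O7 has to be broken. As drawn, from left to right, this step is a Chapman rearrangement. The two molecules are isomers, and neither carries a formal charge. The reactant is an imidate: C4 bears one hydrogen, a double bond to N5 and a single bond to O7, and O7 is attached to the phenyl ring at C9. N5 has two neighbours on this side, C4 and the isopropyl group. C9 is a ring carbon that bears no hydrogen, and its bonds go to two ring neighbours and to O7. Along the chain C9, O7, C4, N5, the two atoms of the new bond are separated by O7 and C4. The product is a formamide. Its N5 bears three carbon substituents: the isopropyl group, the formyl carbon C4 and the phenyl ring, attached at C9. O7 is a terminal oxygen on this side, with C4 as its sole neighbour. O7-C4 rises to a double bond, and C4-N5 drops to a single bond. The geometries come from B3LYP-D3(BJ)/def2-SVP and stay the same at both levels; electronic energies in the gas phase are used throughout; by reaction energy is meant the difference between the reactant and the product, each at its lowest located minimum. From M06-2X/def2-TZVP to ωB97M-V/def2-TZVP this step's reaction energy goes from -17.8 kcal/mol to -18.8 kcal/mol, a shift of -1.0 kcal/mol. In this class, with 151 steps counted, the same change of level shifts the reaction energy by -1.2 kcal/mol in the median, by -1.7 kcal/mol to -0.7 kcal/mol in eight of ten; this step is among those counted and lies inside that span. With a further step of this class in hand, the estimate of the reaction energy at ωB97M-V/def2-TZVP is the value at M06-2X/def2-TZVP less 1.2 kcal/mol, give or take 0.5 kcal/mol (how far that span reaches from its median); what the margin covers is the shift's spread among the counted steps, not the error of either level. This step by the rule: -17.8 kcal/mol less 1.2 kcal/mol comes to -19.0 kcal/mol; at ωB97M-V/def2-TZVP the calculation gives -18.8 kcal/mol, a gap of 0.2 kcal/mol, inside the margin.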